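Bonds to keep straight in `CO[C@@H]1[C@@H](C)[C@:7]2(C)[N:2]=[CH:6][C@H:3]1[N:8]=[N:4]2>>CO[C@@H]1[C@@H](C)[C:7](C)=[N:2][CH:6]=[CH:3]1.[N:8]#[N:4]`: C7-N4 and N8-C3 break, and no bond forms between atoms that were apart. The step drawn here, read from left to right, is a retro-Diels-Alder loss of dinitrogen from the bicyclic adduct of an azine and an alkene. The reactant `CO[C@@H]1[C@@H](C)[C@:7]2(C)[N:2]=[CH:6][C@H:3]1[N:8]=[N:4]2` is a bicycle with bridgeheads C7 and C3, joined by three bridges of two atoms each: N2 and C6 with their double bond, N4 and N8 with theirs, and a saturated two-carbon bridge. C7 has no hydrogen: it bears a methyl group, N2, N4 and the bridge carbon that carries a methyl group of its own. C3 bears one hydrogen, N8, C6 and the bridge carbon with the methoxy group. N4 and N8 leave as dinitrogen `[N:8]#[N:4]`, and N4-N8 rises to a triple bond. What stays is the six-membered ring of `CO[C@H]1[CH:3]=[CH:6][N:2]=[C:7](C)[C@@H]1C`, with one nitrogen in it: C7-N2 rises to a double bond at the methyl-bearing C7, C6-N2 drops to a single bond, and C3-C6 rises to a double bond, with one hydrogen on each of C3 and C6. Gas phase, electronic energies, barriers from the reactant at its lowest located minimum; the geometries come from B3LYP-D3(BJ)/def2-SVP. 6.9 kcal/mol at B3LYP-D3(BJ)/def2-SVP, 10.2 kcal/mol at ωB97M-V/def2-TZVP: this step's barrier moves by +3.3 kcal/mol between the two. Of its class 376 steps are computed alike: for them that move has a median of +3.3 kcal/mol, and eight of ten lie between +2.8 kcal/mol and +3.8 kcal/mol: this step lies inside that span. For a next step computed alike expect the barrier at ωB97M-V/def2-TZVP within 0.5 kcal/mol of its barrier at B3LYP-D3(BJ)/def2-SVP plus the class's median: the sum lay that near in eight of ten or more of the steps counted. Left as it stands, this step's 6.9 kcal/mol at B3LYP-D3(BJ)/def2-SVP lies 3.3 kcal/mol from its barrier at ωB97M-V/def2-TZVP; once the median is added the distance is 0.0 kcal/mol (the sum: 10.2 kcal/mol): within the allowance. This step is itself among the 376 steps counted.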